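The bonds to be made and broken are read off the drawn step `C/[N:4]=[CH:9]/[CH-:3][N+:2]#[C:7]c1cccc(C(F)(F)F)c1>>C[n:4]1[cH:9][cH:3][n:2][c:7]1-c1cccc(C(F)(F)F)c1`. The step drawn here, read from left to right, is a ring closure of a C-imidoyl nitrile ylide to an imidazole. The new bond is C7-N4, and none of the reactant's bonds is broken outright. On the left stands an open chain of five heavy atoms running from N4 through C9, C3 and N2 to C7, and it is neutral overall, with a formal plus charge on N2 and a formal minus charge on C3. C3, N2 and C7 make up the nitrile ylide part of this molecule, and C9 and N4 make up its imidoyl part, whose carbon-nitrogen double bond carries a methyl group on N4. C7, the other end of the chain, bears a phenyl ring with a trifluoromethyl group in the meta position. C7-N4 joins the two ends of the chain, so a five-membered ring closes. On the right stands the imidazole, a neutral ring with no formal charges, in which N4 is bonded to three carbons, the new partner C7 among them. In a Kekulé drawing of this ring, C9-N4 drops to a single bond and C3-C9 rises to a double bond. C7-N2, drawn as a triple bond in the reactant, is a double bond in that same drawing. The geometries, the harmonic frequencies and the energies all come from one level, B3LYP-D3(BJ)/def2-SVP in the gas phase; both reaction energies are differences between the reactant and the product, each at its lowest located minimum, product side less reactant side; throughout this class one molecule becomes another; 298.15 K, every species an ideal gas at 1 atm; the entropy term means minus the temperature times the entropy of the product side less that of the reactant side, so lost entropy shows as a plus. This step has an electronic reaction energy of -59.1 kcal/mol; in free energy it stands at -53.9 kcal/mol: a correction of +5.2 kcal/mol. Of this correction +2.1 kcal/mol is zero-point energy and thermal enthalpy and +3.1 kcal/mol the entropy term. Whatever the class, over 17,607 computed steps in which one molecule becomes another, the largest with 26 non-hydrogen atoms, the corrections centre on a median of +0.1 kcal/mol, with four in five between -1.6 kcal/mol and +3.1 kcal/mol; so the rule by the count of molecules reads, for a step of no known class: its electronic reaction energy unchanged, with 3.0 kcal/mol as the margin. Counting this class alone, 77 steps give a median correction of +4.9 kcal/mol, four in five between +3.8 kcal/mol and +5.8 kcal/mol; the step told here stands inside that range. To estimate the reaction energy in free energy of a further step of this class, add 4.9 kcal/mol to its electronic reaction energy and allow a margin of 1.1 kcal/mol, that range's farthest reach from its median, which covers at least four in five of the counted steps; what the margin covers is the correction's spread, not the error of a reaction energy. Here the rule by the count of molecules leaves -59.1 kcal/mol as it stands, and the calculation gives -53.9 kcal/mol: a gap of 5.2 kcal/mol, outside that rule's margin of 3.0 kcal/mol. With the class's median instead, -59.1 kcal/mol plus 4.9 kcal/mol makes -54.2 kcal/mol, 0.3 kcal/mol away from the computed -53.9 kcal/mol, inside the class's margin of 1.1 kcal/mol; here the class's rule comes nearer. This step's electronic reaction energy is better taken from ωB97M-V/def2-TZVP, which on the same geometries gives -66.9 kcal/mol.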